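The question is what the step `C=CC[N:8]=[N+:3]=[N-:9].c1coc([C:5]#[CH:2])n1>>C=CC[n:8]1[n:3][n:9][c:5](-c2ncco2)[cH:2]1` does to its bonds, what its transition state looks like and what barrier it has to pass.

In the azide chain, N8 carries the allyl group, N3 is the central nitrogen and N9 is the bare end of the chain; on the triple bond, C2 carries a hydrogen and C5 carries the oxazole ring. Partner A is `C=CC[N:8]=[N+:3]=[N-:9]`, which bears N3, N8 and N9, and partner B is `[CH:2]#[C:5]c1ncco1`, which bears C2 and C5. As drawn, from left to right, this step is a 1,3-dipolar cycloaddition of an azide to an alkyne. Two bonds have to form, N8-C2 and N9-C5, and the product `C=CCn1cc(-c2ncco2)nn1` carries the new triazole ring of five atoms.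

The forecaster reasoned that the allyl group would leave N8 as in a plain alkyl azide. The oxazole ring on C5 should lower the empty orbital of the alkyne somewhat, and that should bring the barrier down a little, but not as far as a strongly activated alkyne would. The forecaster reasoned that counting from the complex of the two partners would add to the climb. Both forming bonds should still be long at the transition state. The forecaster judged that N8-C2 would meet no aryl group on closing, whereas N9 would have to approach the ring-bearing C5. N8-C2 should therefore be the shorter bond and further along, with N9-C5 lagging slightly.

The saddle point, where the reacting atoms form a ring of five atoms, has a single imaginary frequency of 402i cm-1. Along the path the bonds change in one stage. The optimised structure has 2.11 Å for N8-C2 and 2.30 Å for N9-C5 at the transition state. The forecast of 2.18 Å for N8-C2 came out 0.07 Å too long, which counts as a hit. The forecast of 2.28 Å for N9-C5 came out 0.02 Å too short, which counts as a hit.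

How far have the bonds come? Here the bond orders are of Wiberg's kind, in the IAO basis and the charges are IAO charges, at B3LYP-D3(BJ)/def2-SVP. The new bonds show a bond order of 0.31 for N8-C2 at the transition state and a bond order of 0.25 for N9-C5, and the alkyne bond C2-C5 shows a bond order of 2.47 for C2-C5. In terms of progress, N8-C2 stands at 24% of its change in bond order, and N9-C5 stands at 19% of its change in bond order. The two forming bonds have made 21% of their change in bond order on average, and this is an early transition state. The blind forecast that N8-C2 would be further along than N9-C5 at the transition state does not hold: at the transition state, N8-C2 and N9-C5 are about equally far along.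

Which way does charge move between the partners? Partner A has given up 0.06 e of charge at the transition state, and partner B has taken up 0.06 e of charge at the transition state.

Now the energy of the climb: energies are given in electronic energy at ωB97M-V/def2-TZVP//B3LYP-D3(BJ)/def2-SVP in the gas phase, unless something else is named, and a barrier is counted from the complex of the two partners. What does it cost to bend each partner into shape? The electronic distortion energy of partner B at B3LYP-D3(BJ)/def2-SVP in the gas phase, 8.7 kcal/mol, is smaller than that of partner A, 16.1 kcal/mol. Set against that cost stands an electronic interaction energy of -11.9 kcal/mol between the two distorted partners at the transition state at B3LYP-D3(BJ)/def2-SVP in the gas phase.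

For the step as a whole, the calculation arrives at a 21.7 kcal/mol barrier in electronic energy above the complex of the two partners at ωB97M-V/def2-TZVP//B3LYP-D3(BJ)/def2-SVP in the gas phase. The blind forecast of 24.0 kcal/mol for the barrier in electronic energy above the complex of the two partners at ωB97M-V/def2-TZVP//B3LYP-D3(BJ)/def2-SVP in the gas phase came out 2.3 kcal/mol too high. The path ends with a -75.6 kcal/mol reaction energy in electronic energy between the minima at the two ends of the path at ωB97M-V/def2-TZVP//B3LYP-D3(BJ)/def2-SVP in the gas phase.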